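Which bonds have to break here, and which have to be made, by atom label? You can only name them from the drawing, so here it is: `CC(C)Cc1ccc(-[c:1]2[n:9][n:3][n:4](C)[n:2]2)o1>>CC(C)Cc1ccc([C:1]#[N+:2][N-:4]C)o1.[N:9]#[N:3]`.

As drawn, from left to right, this step is a loss of dinitrogen from a 2-substituted tetrazole to a nitrile imine.

Two bonds break: C1-N9 and N4-N3. Now take the left side. You have a five-membered ring of one carbon and four nitrogens, running C1, N9, N3, N4, N2 and back to C1. What sits on that ring? N4 carries a methyl group. C1 carries a furan ring, joined through a carbon next to the furan oxygen, and the other carbon next to that oxygen bears an isobutyl group.

Cut the two bonds and the ring falls into two fragments. One is the pair N9 and N3, which stands on the right as dinitrogen, `N#N`, with a triple bond between its two atoms. The other is the open chain of C1, N2 and N4, which is the nitrile imine `C[N-:4][N+:2]#[C:1]c1ccc(CC(C)C)o1`. What is new on the product side? You will find no pair of atoms bonded there that was apart in the reactant. The new feature in the chain is the drawn triple bond C1-N2. And the charges? The reactant is drawn with none, whereas the nitrile imine has a formal positive charge on N2 and a formal negative charge on N4. In that chain, C1 has the furan carbon and N2 as its two neighbours, and N4 has N2 and the methyl carbon as its two.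

All energies are electronic energies in the gas phase; reaction energies are differences between the separate, relaxed molecules of the two sides; one set of geometries, optimised at B3LYP-D3(BJ)/def2-SVP, serves both levels.

For this step the calculation gives a reaction energy of 24.4 kcal/mol at B3LYP-D3(BJ)/def2-SVP and of 17.4 kcal/mol at B3LYP-D3(BJ)/def2-TZVP, a shift of -7.0 kcal/mol.

Among the 274 steps counted for this class, the median shift is -7.1 kcal/mol and eight of ten fall between -7.6 kcal/mol and -6.4 kcal/mol; this step, one of those counted, lies inside that span.

For a further step in this class, the reaction energy at B3LYP-D3(BJ)/def2-TZVP is estimated as the one at B3LYP-D3(BJ)/def2-SVP less 7.1 kcal/mol, usually to within 0.7 kcal/mol (how far that span reaches from its median); it is the shift's spread that the margin measures: how near either level comes to the true value is another matter.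

On this step: 24.4 kcal/mol less 7.1 kcal/mol gives 17.3 kcal/mol; at B3LYP-D3(BJ)/def2-TZVP the calculation gives 17.4 kcal/mol; the difference, 0.1 kcal/mol, is inside the margin.

How often such an estimate holds was counted on some computed cases of the class; for further cases it may hold less often.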